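In the pyridine `FC(F)(F)c1cccc[n:8]1` a trifluoromethyl group stands on the ring carbon next to the ring nitrogen N8. In the peracid `Clc1ccc([C:7](=[O:6])[O:9][OH:3])cc1` the outer peroxide oxygen O3 carries H3, the inner oxygen O9 sits on C7, and C7 also bears the carbonyl oxygen O6; a chlorine stands para on the aryl ring. The step as a whole reads `FC(F)(F)c1cccc[n:8]1.Clc1ccc([C:7](=[O:6])[O:9][OH:3])cc1>>FC(F)(F)c1cccc[n+:8]1[O-:3].Clc1ccc([C:7]([OH:6])=[O:9])cc1`. The step drawn here, read from left to right, is an oxidation of a pyridine at nitrogen to its N-oxide by a peracid. As drawn, N8-O3 and H3-O6 form, while O3-H3 and O3-O9 break. C7-O6 drops to a single bond, and O9-C7 rises to a double bond.

The forecaster expected the trifluoromethyl group next to N8 to weaken the nitrogen as a nucleophile and raise the barrier. The para chlorine should offset only part of that rise. The forecaster pictured the step as one continuous stage through a single transition state, with no hidden intermediate. The forecaster reasoned that N8-O3 would change before O3-O9, because the peroxide bond could not break unless the incoming nucleophile pushed electron density onto O9. The forecaster judged that the transition state would lie early. It reasoned that the new bond would form before the old one had substantially broken and that the products would be much more stable than the reactants.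

Barriers are counted from the complex of the two partners; unless something else is named they are given in electronic energy, in the gas phase, at B3LYP-D3(BJ)/def2-SVP. The bond orders are of Wiberg's kind, in the IAO basis and the charges are IAO charges. Along the path, the atoms to watch are N8, O3, H3 and O9. 1% into the stretch of the path in which the bonds change, the electronic energy at B3LYP-D3(BJ)/def2-SVP in the gas phase stands at 12.6 kcal/mol above the complex of the two partners; N8-O3 is 2.21 Å long (bond order 0.08), H3-O6 is 1.75 Å long (0.09), O3-H3 is 0.99 Å long (0.73), O3-O9 is 1.47 Å long (0.91).

Where does the transition state lie? The transition state comes at 52% of the stretch of the path in which the bonds change. The blind forecast that the transition state would be early holds: judged by how far the bond changes have come at the transition state, 33% on average (under 40% early, over 60% late), the transition state is early; the per cent of the stretch says where it lies on the way, which is another measure.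

How high is this transition state? The calculation gives a barrier in electronic energy above the complex of the two partners at ωB97M-V/def2-TZVP//B3LYP-D3(BJ)/def2-SVP in the gas phase that comes to 32.1 kcal/mol. Beside this value stands a barrier in electronic energy above the complex of the two partners at B3LYP-D3(BJ)/def2-SVP in the gas phase that comes to 25.9 kcal/mol. The blind forecast of 22.0 kcal/mol for the barrier in electronic energy above the complex of the two partners at B3LYP-D3(BJ)/def2-SVP in the gas phase came out 3.9 kcal/mol too low. As to the form of the path, the blind forecast that the path would run in one stage holds: the path runs in one stage.

Do the bonds change together or one after the other? Along the path O3-H3 lags behind O3-O9, and along the path N8-O3 changes before O3-H3. Along the path H3-O6 and O3-H3 change together. For the pair N8-O3 and O3-O9, the blind forecast that N8-O3 would change before O3-O9 along the path stays open: the calculation does not settle it.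

H3 is the atom to follow at the next point, with its bonds O3-H3 and H3-O6. 74% into the stretch of the path in which the bonds change, the electronic energy at B3LYP-D3(BJ)/def2-SVP in the gas phase stands at 20.2 kcal/mol above the complex of the two partners; N8-O3 is 1.56 Å long (bond order 0.84), H3-O6 is 1.42 Å long (0.31), O3-H3 is 1.12 Å long (0.55), O3-O9 is 2.13 Å long (0.15). The point at 74% of that stretch is not the path's end: its energy stands 43.8 kcal/mol above the minimum at the product end of the path. The step has a reaction energy of -23.6 kcal/mol in electronic energy between the minima at the two ends of the path at B3LYP-D3(BJ)/def2-SVP in the gas phase.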